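Read the two drawings first. The acetamido case is `c1ccc([N+:9](=[CH2:6])[O-:4])cc1.CC(=O)N[CH:1]=[CH2:3]>>CC(=O)N[C@@H:1]1[O:4][N:9](c2ccccc2)[CH2:6][CH2:3]1`, and the cyclopropyl case is `c1ccc([N+:9](=[CH2:6])[O-:4])cc1.C1CC1[CH:1]=[CH2:3]>>c1ccc([N:9]2[CH2:6][CH2:3][C@@H:1](C3CC3)[O:4]2)cc1`. The nitrone is the same in both, `[CH2:6]=[N+:9]([O-:4])c1ccccc1`, with a phenyl group on N9, the oxygen O4 on that nitrogen and a bare methylene end at C6. The alkene partners are `[CH2:3]=[CH:1]NC(C)=O` and `[CH2:3]=[CH:1]C1CC1`. Each has a methylene end at C3 and one group on C1. That group is the one thing changed, and it sits directly on a reacting atom. Two bonds form, C6-C3 and O4-C1. In one partner C1 carries the nitrogen of the acetamido group, and in the other it carries the cyclopropyl ring. Each product is a five-membered ring with its nitrogen and oxygen side by side.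

What would the swap do? The forecaster reasoned that the lone pair on the acetamido nitrogen would raise the alkene's occupied frontier orbital strongly. It expected that orbital to gather on C3, the carbon bonding to C6. Polar contacts of the amide group with the nitrone should add some help. The forecaster thought the cyclopropyl group a weak donor that would raise the alkene orbital a little and offer no polar contact. So the forecaster expected the acetamido member to have the lower barrier, and it guessed a figure for the gap.

Unless the sentence names something else, read every energy as electronic energy at ωB97M-V/def2-TZVP on geometries from B3LYP-D3(BJ)/def2-SVP in the gas phase and every barrier as measured from the separated molecules. The blind forecast that the acetamido member would have the lower barrier holds: the barrier in electronic energy above the separated molecules at ωB97M-V/def2-TZVP//B3LYP-D3(BJ)/def2-SVP in the gas phase for the acetamido member, 8.2 kcal/mol, is lower than that for the cyclopropyl member, 9.9 kcal/mol. On the size of the gap, the blind forecast of 3.0 kcal/mol for the gap by which the acetamido member would lie below the other, both barriers taken in electronic energy above the separated molecules at ωB97M-V/def2-TZVP//B3LYP-D3(BJ)/def2-SVP in the gas phase, came out 1.3 kcal/mol too large, which counts as a hit. In the calculation, with acetamido on C1, the barrier in electronic energy above the separated molecules at ωB97M-V/def2-TZVP//B3LYP-D3(BJ)/def2-SVP in the gas phase of the acetamido member lies 1.7 kcal/mol below that of the cyclopropyl member.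

Now the two transition states, one bond at a time. Both members here go through the endo transition state. The bond orders are of Wiberg's kind, in the IAO basis, at B3LYP-D3(BJ)/def2-SVP. The group sits on C1. The next bond to ask about is O4-C1. The two members are about the same in the mean share of their change in bond order that the two forming bonds have made and the share of its change in bond order that O4-C1 has made, all at the transition state. The other forming bond is C6-C3, at the methylene end of the alkene. The optimised structures show that the share of its change in bond order that C6-C3 has made at the transition state of the cyclopropyl member, 39%, is smaller than that at the transition state of the acetamido member, 46%. C6-C3 is further along than O4-C1 at the transition state of the acetamido member.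

How evenly do the two forming bonds change? The synchronicity at the transition state of the acetamido member, 0.73, is smaller than that at the transition state of the cyclopropyl member, 0.84. Where on the path do these saddle points stand? The transition state is early in both members. And where does the step end? The reaction energy in electronic energy between the separate, relaxed molecules of the two sides at ωB97M-V/def2-TZVP//B3LYP-D3(BJ)/def2-SVP in the gas phase for the cyclopropyl member, -39.8 kcal/mol, and that for the acetamido member, -40.0 kcal/mol, are about the same. Finally, the barrier in electronic energy above the separated molecules at B3LYP-D3(BJ)/def2-SVP in the gas phase for the acetamido member, 0.4 kcal/mol, is lower than that for the cyclopropyl member, 3.7 kcal/mol.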